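In `O[CH:5]=[O:2].[H]/[N:8]=[C:4](\C)N>>C[C@@:4]1(N)[O:2][C@@H:5](O)[NH:8]1`, N8-C5 and C4-O2 have to be made while C5-O2 and C4-N8 lose their double bonds, so how far does the barrier of such a step depend on the level of the calculation, and what do I allow for on the next one?

The bonds that change in this step: a carbon-nitrogen bond forms, a carbon-oxygen bond forms, a carbon-nitrogen double bond becomes a single bond and a carbon-oxygen double bond becomes a single bond; the members of its class, steps that start from two molecules, drawn from a public data set and recomputed here, share this pattern. Membership goes by the changing bonds and by which of them share an atom, not by what else the molecules bear; the largest member has 9 non-hydrogen atoms.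

Start with the two molecules. Formic acid is `O[CH:5]=[O:2]`: C5 bears a hydrogen and a hydroxyl group and has a double bond to O2. Acetamidine is `[H]/[N:8]=[C:4](\C)N`: C4 bears a methyl group and an amino group and has a double bond to N8, and N8 bears one hydrogen. Two bonds form between these molecules, N8-C5 and C4-O2. C5-O2 drops to a single bond, and C4-N8 drops to a single bond. At the saddle point the reacting atoms form a ring of four atoms. The product, `C[C@:4]1(N)[NH:8][C@H:5](O)[O:2]1`, holds a new four-membered ring of C4, O2, C5 and N8. C4 now bears O2 and N8 by single bonds beside its methyl and amino groups, and C5 bears O2 and N8 by single bonds beside its hydrogen and hydroxyl group.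

Both barriers are electronic energies in the gas phase, counted from the separated molecules, on geometries from B3LYP-D3(BJ)/def2-SVP. The barrier of this step: 36.2 kcal/mol at M06-2X/def2-TZVP; 34.9 kcal/mol at ωB97M-V/def2-TZVP; the move, -1.3 kcal/mol. Over 88 steps of the class, computed alike, that change has a median of -1.5 kcal/mol; its middle eight tenths run from -2.3 kcal/mol to -0.9 kcal/mol: this step lies inside that span. For a next step of this class computed alike, add the class's median to its barrier at M06-2X/def2-TZVP and allow 0.8 kcal/mol either way for the barrier at ωB97M-V/def2-TZVP: it held in eight of ten or more of these steps. This step's own barriers, 36.2 kcal/mol at M06-2X/def2-TZVP and 34.9 kcal/mol at ωB97M-V/def2-TZVP, differ by 1.3 kcal/mol; the sum with the median, 34.7 kcal/mol, is 0.2 kcal/mol off, within the allowance. The 88 steps counted include this step.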